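Start at the reactant end of the path, where every bond is still as drawn on the left of this scheme: `C[C:1]#[N+:9][S-:7].C[C:4](C)=[CH:5]C=O>>C[C:1]1=[N:9][S:7][C:4](C)(C)[C@H:5]1C=O`. The step drawn here, read from left to right, is a 1,3-dipolar cycloaddition of a nitrile sulfide to an alkene.

When I get a scheme like this I read the left side atom by atom. One partner is `C[C:1]#[N+:9][S-:7]`: a methyl group on C1, a triple bond from C1 to N9, and S7 on the far side of N9. N9 carries the positive charge and S7 the negative one. The other partner is `C[C:4](C)=[CH:5]C=O`: C4 carries two methyl groups, C5 carries one hydrogen and the aldehyde group, and a double bond joins C4 to C5.

The right side is `C[C:1]1=[N:9][S:7][C:4](C)(C)[C@H:5]1C=O`. It holds a five-membered ring. Reading round that ring gives C1, N9, S7, C4, C5 and back to C1. The two methyl groups stay on C4, the aldehyde group stays on C5, and the third methyl group stays on C1. Every atom on the left reappears on the right, so this is a plain addition with nothing to wash out afterwards.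

Now the bookkeeping. Two bonds form, C1-C5 and S7-C4. That pairing puts S7 on the carbon with the two methyl groups and C1 on the carbon with the aldehyde group. C5-C4 drops to a single bond. C1-N9 is drawn triple on the left and double on the right. N9 and S7 carry no formal charge on the right.

The drawing leaves three things open for anyone planning this reaction. How high is the climb? Where along the path does the transition state lie? And do the two new bonds come together, or one after the other?

Two ground rules for the numbers come here. Unless something else is named, an energy here is an electronic energy at B3LYP-D3(BJ)/def2-SVP in the gas phase, and a barrier is counted from the complex of the two partners. The bond orders are of Wiberg's kind, in the IAO basis.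

Begin with the place of the transition state. The transition state comes at 44% of the stretch of the path in which the bonds change, and judged by how far the bond changes have come, the transition state is early. At that spot, the things to look at are the gap between C1 and C5 and the gap between S7 and C4. 44% into the stretch of the path in which the bonds change, the electronic energy at B3LYP-D3(BJ)/def2-SVP in the gas phase stands at 14.1 kcal/mol above the complex of the two partners; C1-C5 is 2.27 Å long (bond order 0.27), S7-C4 is 2.55 Å long (0.35).

A chemist planning the reaction wants the height of that climb as a figure of its own. For the climb, the calculation gives a barrier of 14.1 kcal/mol in electronic energy above the complex of the two partners at B3LYP-D3(BJ)/def2-SVP in the gas phase. Beside it stands a barrier of 16.2 kcal/mol in electronic energy above the complex of the two partners at ωB97M-V/def2-TZVP//B3LYP-D3(BJ)/def2-SVP in the gas phase.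

Next comes the matter of timing, the third question from the drawing. Along the path the bonds change in one stage. Each new bond also has its own mark on that stretch. C1-C5 reaches half of its change at 59% of the stretch of the path in which the bonds change, and S7-C4 reaches half of its change at 54% of that stretch.

Past the top, the same two atom pairs are the ones to keep an eye on. 99% into the stretch of the path in which the bonds change, the electronic energy at B3LYP-D3(BJ)/def2-SVP in the gas phase stands at 16.4 kcal/mol below the complex of the two partners; C1-C5 is 1.58 Å long (bond order 0.92), S7-C4 is 2.06 Å long (0.85). At 99% of that stretch the path is not yet at its end: the energy there lies 8.2 kcal/mol above the minimum at the product end of the path. The full step has a reaction energy in electronic energy between the minima at the two ends of the path at B3LYP-D3(BJ)/def2-SVP in the gas phase that comes to -24.6 kcal/mol. On the same geometries the more reliable ωB97M-V/def2-TZVP gives this step a reaction energy of -35.3 kcal/mol.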